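The groups beside the reacting atoms can be read directly from the drawing: `N#Cc1ccc([N:4]=[N+:7]=[N-:6])cc1.C[Se][CH:5]=[CH2:9]>>C[Se][C@@H:5]1[N:4](c2ccc(C#N)cc2)[N:7]=[N:6][CH2:9]1`. In the azide, N4 carries the aryl ring, with the cyano group across that ring from it; N7 is the middle nitrogen, and N6 is the terminal nitrogen with no substituent. In the alkene, C5 carries a selenium atom that bears a methyl group, while C9 is a methylene end. Two new bonds are drawn, N4-C5 and N6-C9, so the nitrogen with the aryl ring meets the carbon with the selenium, and the terminal nitrogen meets the methylene end. C5-C9 drops to a single bond, and N4-N7 drops to a single bond. The product is a ring of five atoms, with the aryl ring on N4 and the selenium on C5.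

As drawn, from left to right, this step is a 1,3-dipolar cycloaddition of an azide to an alkene.

The saddle point and the minima on both sides were optimised at B3LYP-D3(BJ)/def2-SVP in the gas phase, and every other level here is a single point on those structures. How high does the saddle point stand above the separated molecules? How far does that number differ from level to level? What becomes of the reaction energy? The discussion concerns this saddle point alone.

The level is B3LYP-D3(BJ)/def2-SVP in the gas phase, the energies are given in electronic energy and a barrier is counted from the separated molecules, unless something else is named. On these structures the calculation arrives at a barrier that comes to 11.8 kcal/mol above the separated molecules, in electronic energy at B3LYP-D3(BJ)/def2-SVP in the gas phase. The first single point on the same saddle point yields a barrier that comes to 18.3 kcal/mol above the separated molecules, in electronic energy at B3LYP/6-31G(d)//B3LYP-D3(BJ)/def2-SVP in the gas phase. The second brings a barrier that comes to 9.7 kcal/mol above the separated molecules, in electronic energy at B3LYP-D3(BJ)/6-31G(d)//B3LYP-D3(BJ)/def2-SVP in the gas phase. The third yields a barrier that comes to 14.9 kcal/mol above the separated molecules, in electronic energy at PBE0-D3(BJ)/def2-TZVP//B3LYP-D3(BJ)/def2-SVP in the gas phase.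

Now the product side of the step, where the drawn ring stands against the two starting molecules. The optimised minima give a reaction energy of -30.7 kcal/mol between the separate, relaxed molecules of the two sides, in electronic energy at B3LYP-D3(BJ)/def2-SVP in the gas phase. The first single point brings a reaction energy of -23.9 kcal/mol between the separate, relaxed molecules of the two sides, in electronic energy at B3LYP/6-31G(d)//B3LYP-D3(BJ)/def2-SVP in the gas phase. The second yields a reaction energy of -33.2 kcal/mol between the separate, relaxed molecules of the two sides, in electronic energy at B3LYP-D3(BJ)/6-31G(d)//B3LYP-D3(BJ)/def2-SVP in the gas phase. The third brings a reaction energy of -32.7 kcal/mol between the separate, relaxed molecules of the two sides, in electronic energy at PBE0-D3(BJ)/def2-TZVP//B3LYP-D3(BJ)/def2-SVP in the gas phase.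

How far does each barrier lie from the one at the level of the geometry? With B3LYP-D3(BJ)/def2-SVP as the reference, B3LYP/6-31G(d)//B3LYP-D3(BJ)/def2-SVP gives a barrier, counted from the separated molecules, that is 6.5 kcal/mol higher, in electronic energy in the gas phase. Taking the levels in the same order, with B3LYP-D3(BJ)/def2-SVP as the reference, B3LYP-D3(BJ)/6-31G(d)//B3LYP-D3(BJ)/def2-SVP gives a barrier, counted from the separated molecules, that is 2.1 kcal/mol lower, in electronic energy in the gas phase. For the third single point, with B3LYP-D3(BJ)/def2-SVP as the reference, PBE0-D3(BJ)/def2-TZVP//B3LYP-D3(BJ)/def2-SVP gives a barrier, counted from the separated molecules, that is 3.1 kcal/mol higher, in electronic energy in the gas phase.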